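`CC(C)[C:8]#[N+:1][O-:3].Cl[C:5]#[CH:4]>>CC(C)[c:8]1[n:1][o:3][cH:4][c:5]1Cl`

`CC(C)[C:8]#[N+:1][O-:3].FC(F)(F)[C:5]#[CH:4]>>CC(C)[c:8]1[n:1][o:3][cH:4][c:5]1C(F)(F)F`

As drawn, from left to right, either reaction is a 1,3-dipolar cycloaddition of a nitrile oxide to an alkyne.

The single change between the two structures is the group on C5: the chloro member carries a chlorine atom there, and the trifluoromethyl member carries a carbon atom bearing three fluorine atoms. The molecule common to both members is a nitrile oxide with an isopropyl group on C8. C8 is triple-bonded to N1, and N1 is bonded to O3; N1 bears a formal positive charge and O3 a formal negative charge. The other molecule in each member is a terminal alkyne, with a triple bond between C5 and C4 and a hydrogen atom on C4. In both members two bonds form, C8-C5 and O3-C4, and no bond breaks as drawn. The changed group therefore stands directly on a reacting atom, one that gains a bond, while the other alkyne carbon, C4, bears hydrogen. The triple bonds C8-N1 and C5-C4 each become bonds of a ring. Each product is an isoxazole, a five-membered ring of O3, N1, C8, C5 and C4, with no formal charges. It has the isopropyl group on C8, hydrogen on C4, and chlorine or the trifluoromethyl group on C5.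

For either member a barrier is the height above the separated molecules; the barriers are given in electronic energy, all of them at B3LYP-D3(BJ)/def2-SVP; one set of geometries, from the gas phase, serves both media; which barrier is the lower is said only for gaps over 1.0 kcal/mol.

In the gas phase, the chloro member has a barrier of 10.1 kcal/mol and the trifluoromethyl member one of 4.7 kcal/mol: the trifluoromethyl member has the lower barrier, by 5.4 kcal/mol.

In a conductor-like polarizable continuum model of toluene the barrier is 11.4 kcal/mol for the chloro member and 6.4 kcal/mol for the trifluoromethyl member; the trifluoromethyl member's is the lower by 5.0 kcal/mol.

With the change of medium the chloro member's barrier moves by +1.3 kcal/mol and the trifluoromethyl member's by +1.7 kcal/mol; the gap between the two, counted as the trifluoromethyl member's barrier less the chloro member's, changes from -5.4 kcal/mol to -5.0 kcal/mol, by 0.4 kcal/mol.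

With 342 pairs of 234 reactions of this class counted, 1.1 kcal/mol is the median size of a barrier's move and 0.2 kcal/mol that of a gap's; eight of ten gaps move by 0.5 kcal/mol or less; of the 180 pairs with a called gap in the gas phase the order is the same in the conductor-like model of toluene for 162, the other way round for none and too close to call for 18; this pair is among those counted.

As for a further pair of this class, the gap in the gas phase stands for the gap in the conductor-like model of toluene, give or take 0.5 kcal/mol in eight cases of ten; the barriers themselves move at least twice as far: 1.1 kcal/mol in the median against 0.2 kcal/mol; these numbers leave aside how near the continuum model comes to the truth.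

With 0.4 kcal/mol, the move of this pair's gap lies within the allowance of 0.5 kcal/mol; the pair's order holds: the trifluoromethyl member has the lower barrier in the gas phase and in the conductor-like model of toluene.

How often such an estimate holds was counted on some computed cases of the class; for further cases it may hold less often.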